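Look at `c1ccc([CH:1]=[N+:2]=[N-:3])cc1.C[C:8]#[C:9]C>>C[C:8]1=[C:9](C)[N:3]=[N:2][C@@H:1]1c1ccccc1`: two new bonds have to be made, C1-C8 and N3-C9, and no bond has to be broken outright. Take the left side atom by atom. C1 carries a hydrogen and the phenyl ring, and it stands at one end of the chain C1, N2, N3. N2 bears a formal positive charge and N3 a formal negative charge. In the partner, C8 and C9 are joined by a triple bond, and each of them carries one methyl group.

Now go to the right side. C1 is bonded to C8, and N3 to C9, so the two ends of the chain have met the two ends of the triple bond. C1, N2, N3, C9 and C8 make up a ring of five atoms. C1-N2 drops to a single bond, and C8-C9 is drawn as a double bond inside the ring. C1 now holds four different groups, and the formal charges on N2 and N3 are gone from the drawing. As drawn, from left to right, this step is a 1,3-dipolar cycloaddition of a diazo compound to an alkyne.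

You need two conventions for what comes next. Unless something else is named, an energy here is an electronic energy at B3LYP-D3(BJ)/def2-SVP in the gas phase and a barrier is counted from the complex of the two partners. Bond orders are Wiberg bond orders in the IAO basis and charges are IAO charges.

Take C1-C8 and N3-C9 as your two gauges along the path, from the reactant end. 3% of the way along the stretch of the path in which the bonds change, the electronic energy at B3LYP-D3(BJ)/def2-SVP in the gas phase lies 14.0 kcal/mol above the complex of the two partners; C1-C8 measures 2.61 Å (bond order 0.06), N3-C9 measures 2.55 Å (0.06).

Where does the transition state lie? The transition state is reached at 32% of the stretch of the path in which the bonds change. At that point the reacting atoms form a ring of five atoms, C1, N2, N3, C9 and C8.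

How high is the climb? The calculation gives a 22.0 kcal/mol barrier above the complex of the two partners, in electronic energy at B3LYP-D3(BJ)/def2-SVP in the gas phase, and right beside it stands a 24.1 kcal/mol barrier above the complex of the two partners, in electronic energy at ωB97M-V/def2-TZVP//B3LYP-D3(BJ)/def2-SVP in the gas phase.

How far have the two forming bonds come there? At the transition state the two forming bonds stand, on average, at 27% of their change in bond order; under 40% counts as early and over 60% as late, so it is early; the per cent of the stretch measures something else, the place on the way. The path has a single stage.

Now return to the two gauges, C1-C8 and N3-C9, on the product side of the transition state. 48% of the way along the stretch of the path in which the bonds change, the electronic energy at B3LYP-D3(BJ)/def2-SVP in the gas phase lies 17.7 kcal/mol above the complex of the two partners; C1-C8 measures 2.09 Å (bond order 0.51), N3-C9 measures 2.09 Å (0.48). At 48% of that stretch the path is not yet at its end: the energy there lies 59.4 kcal/mol above the minimum at the product end of the path. For the whole step, the calculation gives a reaction energy that comes to -41.7 kcal/mol between the minima at the two ends of the path, in electronic energy at B3LYP-D3(BJ)/def2-SVP in the gas phase.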